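The bonds to be made and broken stand between the labelled atoms of `C/[CH:7]=[CH:9]/[CH:5]=[CH2:2].CC1(C)CC(C)(C)[C:1]1=[S:3]>>CC1(C)CC(C)(C)[C:1]12[CH2:2][CH:5]=[CH:9][C@@H:7](C)[S:3]2`, and C2-C1 and C7-S3 are the two that form.

As drawn, from left to right, this step is a hetero-Diels-Alder reaction of a diene with a thiocarbonyl compound.

The diene is an open-chain molecule of five carbons, drawn with a trans C7-C9 double bond. Its two reacting ends differ as drawn: C2 is a bare methylene end, and C7 carries a methyl group. The thiocarbonyl compound is a thioketone built on a four-membered carbocycle, and each ring carbon flanking the thiocarbonyl carbon carries two methyl groups. On the product side a single molecule stands, a six-membered ring holding one sulfur atom, joined in a spiro centre to the four-membered ring.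

New single bonds link C2 to C1 and C7 to S3, and these close the six-membered ring. C1-S3 drops to a single bond. In the diene, C2-C5 drops to a single bond, and C9-C7 drops to a single bond as well. C5-C9 rises to a double bond, the one double bond of the new ring. C1 is now the spiro carbon, bonded to both C2 and S3. C7 is now a stereocentre bearing its methyl group and S3, and the product is drawn with one defined configuration there.

Everything here is at B3LYP-D3(BJ)/def2-SVP in the gas phase, the geometries and harmonic frequencies too; the two reaction energies told here are taken between the separate, relaxed molecules of the two sides, as the product side's energy less the reactant side's; in this class two molecules become one.

The electronic reaction energy of this step, -29.2 kcal/mol, becomes -24.5 kcal/mol with zero-point energy: the correction amounts to +4.7 kcal/mol.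

The correction is a change in zero-point energy, the energy that every vibration keeps even at absolute zero: one molecule made from two has more vibrations than the two had together.

For the 30,156 computed steps of whatever class in which two molecules become one, the largest with 28 non-hydrogen atoms, the corrections have their median at +4.5 kcal/mol; +3.4 kcal/mol to +5.6 kcal/mol holds four in five; where no class is known, the rule by the count of molecules serves: add 4.5 kcal/mol to the electronic reaction energy and keep a margin of 1.1 kcal/mol. That margin comes from the classes counted, most of them cycloadditions, and holds less often outside them.

Among 160 counted steps of this class the median correction is +3.9 kcal/mol; +3.1 kcal/mol to +4.7 kcal/mol holds four in five; this step's own correction lies at the upper end of that range.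

The class's own rule puts the reaction energy with zero-point energy of a further step of the class at its electronic reaction energy plus 3.9 kcal/mol, margin 0.8 kcal/mol (how far that range reaches from its median: at least four in five of the counted steps stay within that margin); what the margin covers is the correction's spread, not the error of a reaction energy.

On this step the rule by the count of molecules gives -24.7 kcal/mol against -24.5 kcal/mol computed: 0.2 kcal/mol apart, inside the count's margin of 1.1 kcal/mol.

With the class's median instead, -29.2 kcal/mol plus 3.9 kcal/mol makes -25.3 kcal/mol, 0.8 kcal/mol away from the computed -24.5 kcal/mol, inside the class's margin of 0.8 kcal/mol; of the two the rule by the count of molecules lands nearer.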